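The bonds to make and break in `[H]/N=[CH:9]\[CH:3]=O.C[CH:8]=[CH2:4]>>[H]/N=[CH:9]\[C@H:8](C)[CH2:4][CH:3]=O`: C8-C9 and C4-C3 form, C3-C9 breaks, and C8-C4 drops to a single bond. Steps of two public data sets, computed anew, with the same pattern of forming, breaking and order-changing bonds between the same elements make up its class.

Two molecules go in. The one with the heteroatoms is a two-carbon chain with a different group at each end. C3 is an aldehyde carbon, double-bonded to oxygen and carrying one hydrogen. C9 is an imine carbon, double-bonded to a nitrogen and carrying one hydrogen of its own; the nitrogen has a hydrogen too. The single bond C3-C9 is the sole link between the two ends, so cutting it separates the aldehyde end from the imine end. The other molecule is propene. C8 is its inner alkene carbon, with the methyl group and one hydrogen on it, and C4 is its terminal methylene carbon, with two hydrogens.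

The imine carbon C9 is joined to the methyl-bearing C8, and the aldehyde carbon C3 is joined to the methylene carbon C4. Both alkene carbons end up in the gap left between the old ends. No hydrogen moves in this step, and the carbon-oxygen and carbon-nitrogen double bonds are there on both sides of the arrow. At the saddle point the reacting atoms C3, C9, C8 and C4 form a ring of four atoms.

The product is an open chain. New in it are the bonds C8-C9 and C4-C3: C8 is now a stereocentre, drawn as one configuration, bearing the methyl group, a hydrogen, the imine carbon and C4, while C4 is a methylene carbon bonded to the aldehyde carbon.

On geometries from B3LYP-D3(BJ)/def2-SVP throughout: electronic energies in the gas phase, with barriers from the separated molecules. -5.7 kcal/mol: by so much this step's barrier moves from B3LYP/def2-SVP, 54.3 kcal/mol, to B3LYP-D3(BJ)/def2-SVP, 48.6 kcal/mol. Its class, 189 steps computed alike, has a median of -7.1 kcal/mol for that change, with eight of ten from -8.6 kcal/mol to -5.6 kcal/mol: this step lies inside that span. In eight of ten or more of these steps the class's median, added to the barrier at B3LYP/def2-SVP, gave the barrier at B3LYP-D3(BJ)/def2-SVP to within 1.5 kcal/mol: on a next step of the class computed alike allow for that much. For this step too the sum came within the allowance: 47.2 kcal/mol, 1.4 kcal/mol from its barrier at B3LYP-D3(BJ)/def2-SVP; with nothing added the two barriers lie 5.7 kcal/mol apart; this step is one of the 189 steps counted.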